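The forecaster thought of a poor electronic match on seeing `C/[CH:7]=[CH:6]/[CH:1]=[CH2:2].C1CC([CH:5]=[O:4])C1>>C[C@@H:7]1[CH:6]=[CH:1][CH2:2][O:4][C@@H:5]1C1CCC1`. As drawn, from left to right, this step is a hetero-Diels-Alder reaction of a diene with a heterodienophile. Partner A is `[CH2:2]=[CH:1]/[CH:6]=[CH:7]/C`, which bears C1, C2, C6 and C7, and partner B is `[O:4]=[CH:5]C1CCC1`, which bears O4 and C5.

Before any judgement, the drawing itself has to be read. Partner A carries a methyl group on C7, and partner B carries a cyclobutyl group on C5. Two bonds form, C7-C5 and C2-O4, and a ring of six atoms closes in the product. C6-C1 rises to a double bond. C7-C6 drops to a single bond, as do C1-C2 and C5-O4.

What can be asked of these structures before any calculation? How high the climb is, how long the new bonds are at the top, and where along the path that top lies. The forecaster reasoned that partner B offered only an alkyl group on its aldehyde. It argued that the methyl group of partner A would be a weak donor. The forecaster concluded that the barrier should stand above those of cycloadditions between activated partners. The forecaster reasoned that C7-C5 joined the more polarizable atoms and should reach a short length at the top. The forecaster expected C2-O4 to stay long, with repulsion from the oxygen lone pairs and a weaker partial bond keeping it there. The forecaster concluded that the transition state would be early, since the forming bonds would still be long.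

Each of these claims needs its own test, and the geometry comes first. How long is the new carbon-carbon bond at the saddle point? The optimised structure has C7-C5 measuring 2.08 Å at the transition state. The forecast of 2.12 Å for C7-C5 came out 0.04 Å too long, which counts as a hit. The carbon-oxygen bond is the next thing to check, and the same structure has C2-O4 measuring 1.98 Å. The forecast of 2.40 Å for C2-O4 came out 0.42 Å too long. A length means little without a reference, and the path supplies one with C7-C5 measuring 1.56 Å at the product end of the path and C2-O4 measuring 1.42 Å.

Lengths alone do not place a saddle point on the path; that takes a measure of bonding. Charges are IAO charges and bond orders are Wiberg bond orders in the IAO basis, at B3LYP-D3(BJ)/def2-SVP. The two new bonds show C7-C5 with a bond order of 0.45 at the transition state and C2-O4 with a bond order of 0.39. C7-C5 stands at 46% of its change in bond order, and C2-O4 stands at 40% of its change in bond order. On average the two forming bonds stand at 43% of their change in bond order. The blind forecast that the transition state would be early does not hold: the transition state is central.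

Is there any sign of a hidden intermediate? Along the path the bonds change in one stage. Along the path C7-C5 and C2-O4 change together. What of the bonds that are neither made nor broken? The carbon chain of partner A shows C6-C1 with a bond order of 1.43 at the transition state, C7-C6 with a bond order of 1.39 and C1-C2 with a bond order of 1.45. The carbonyl group of partner B shows C5-O4 with a bond order of 1.42.

Has charge moved between the two molecules, and in which direction? Partner A has given up 0.20 e of charge at the transition state, and partner B has taken up 0.20 e of charge at the transition state. Where it lands needs a look at the carbonyl atoms. The path starts with a charge of 0.28 e on C5 at the reactant end of the path and a charge of -0.39 e on O4. The saddle point has a charge of 0.15 e on C5 at the transition state and a charge of -0.44 e on O4. Which pairing of frontier orbitals lies closer? The gap from the HOMO of partner A to the LUMO of partner B at B3LYP-D3(BJ)/def2-SVP, 5.5 eV, is smaller than the gap from the HOMO of partner B to the LUMO of partner A at B3LYP-D3(BJ)/def2-SVP, 6.1 eV.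

Only the energies remain, and they need a stated convention: the setting, unless another is named: electronic energy, B3LYP-D3(BJ)/def2-TZVP//B3LYP-D3(BJ)/def2-SVP, the gas phase, with a barrier measured from the separated molecules. What does it cost to bend both molecules into this geometry, and what is paid back? The 28.0 kcal/mol of electronic energy to distort partner A, the 14.0 kcal/mol of electronic energy to distort partner B and the electronic interaction energy of -21.3 kcal/mol between them add up to the barrier of 20.7 kcal/mol in electronic energy above the separated molecules at B3LYP-D3(BJ)/def2-SVP in the gas phase. The two ends of the step come next, with a reaction energy that comes to -16.6 kcal/mol in electronic energy between the separate, relaxed molecules of the two sides at B3LYP-D3(BJ)/def2-TZVP//B3LYP-D3(BJ)/def2-SVP in the gas phase. One question is left: how high is the climb? The calculation gives a barrier of 24.9 kcal/mol in electronic energy above the separated molecules at B3LYP-D3(BJ)/def2-TZVP//B3LYP-D3(BJ)/def2-SVP in the gas phase. The blind forecast of 28.5 kcal/mol for the barrier in electronic energy above the separated molecules at B3LYP-D3(BJ)/def2-TZVP//B3LYP-D3(BJ)/def2-SVP in the gas phase came out 3.6 kcal/mol too high. On the same geometries the more reliable ωB97M-V/def2-TZVP gives this step a barrier of 26.0 kcal/mol and a reaction energy of -25.4 kcal/mol.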